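Which bonds have to be made, and which lost, in `O=C(C(F)(F)F)[C:9]#[N+:6][S-:3].COC[C:5]#[N:2]>>COC[c:5]1[s:3][n:6][c:9](C(=O)C(F)(F)F)[n:2]1`? Two bonds are new on the product side: C9-N2 and S3-C5.

As drawn, from left to right, this step is a 1,3-dipolar cycloaddition of a nitrile sulfide to a cyano group.

What are the two molecules on the left? The first is the nitrile sulfide, a chain of C9, N6 and S3 with C9-N6 drawn as a triple bond. N6 carries a positive formal charge and S3 a negative one. The second is methoxyacetonitrile, whose cyano group is the triple bond N2-C5.

What sits at the reacting atoms? C9 bears a trifluoroacetyl group, joined through its carbonyl carbon. C5 bears a methoxymethyl group, joined through its methylene carbon. N2 and S3 are end atoms, each with one bonded neighbour on the left.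

What stands on the right? One molecule, a thiadiazole: a five-membered ring holding one sulfur, two nitrogen and two carbon atoms.

What has become of the two triple bonds? C9-N6 and N2-C5 are ring bonds on the right, and neither atom pair has come apart. No bond drawn on the left is gone. The formal charges on N6 and S3 are absent from the product, which is drawn neutral at every atom.

Each reaction energy is the difference between the separate, relaxed molecules of the two sides: what the product side has, less what the reactant side has; a single level serves throughout, B3LYP-D3(BJ)/def2-SVP in the gas phase, for geometries and harmonic frequencies too; in this class two molecules become one; free energies are for ideal gases at 298.15 K, each species at 1 atm. This step has an electronic reaction energy of -55.6 kcal/mol; in free energy it stands at -38.1 kcal/mol: a correction of +17.5 kcal/mol. +15.2 kcal/mol is the entropy term by itself: two freely moving molecules have become one, which trades translation and rotation for vibration; the rest of the correction, +2.3 kcal/mol, is zero-point energy and thermal enthalpy. Leaving the class aside and counting all 22,021 computed steps in which two molecules become one, none larger than 28 non-hydrogen atoms, the middle one of the corrections is +18.1 kcal/mol; four in five stay between +16.1 kcal/mol and +19.7 kcal/mol; for a step whose class is not counted, that gives: electronic reaction energy plus 18.1 kcal/mol, margin 2.0 kcal/mol. That count is mostly of cycloadditions, though, and a whole class of any kind can lie outside its margin, often at about 15 kcal/mol. For the 61 steps counted in this class alone the correction has a median of +17.4 kcal/mol and spans +16.4 kcal/mol to +18.3 kcal/mol in four cases of five; this step lies inside that range. Knowing the class sharpens the estimate: add 17.4 kcal/mol to the electronic reaction energy of a further step to reach the one in free energy, margin 1.0 kcal/mol, as far as that range reaches from the median; such a margin covers the correction alone and says nothing of how accurate either reaction energy is. On this step, by the count of molecules alone, -55.6 kcal/mol plus 18.1 kcal/mol gives -37.5 kcal/mol, 0.6 kcal/mol from the computed -38.1 kcal/mol: inside the count's margin of 2.0 kcal/mol. The class's rule yields -55.6 kcal/mol plus 17.4 kcal/mol, that is -38.2 kcal/mol, and leaves 0.1 kcal/mol to the computed -38.1 kcal/mol: inside the class's margin of 1.0 kcal/mol; here the class's rule comes nearer. For steps much like this one the more reliable ωB97M-V/def2-TZVP puts the electronic reaction energy about 8 kcal/mol lower than B3LYP-D3(BJ)/def2-SVP does, which would make it about -64 kcal/mol for this step.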